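The bonds to be made and broken in `C[Si](C)(C)Oc1cc[c:9](-[c:7]2[n:8][o:3][c:4](=O)[o:6]2)cc1>>C[Si](C)(C)Oc1cc[c:9]([N:8]=[C:7]=[O:6])cc1.O=[C:4]=[O:3]` are these: C9-N8 forms, while C9-C7, N8-O3 and C4-O6 break. As drawn, from left to right, this step is a loss of carbon dioxide from a dioxazolone to an isocyanate (the Lossen type). The reactant is one molecule of two rings joined by a single bond: a benzene ring and a five-membered heterocycle of two carbons, one nitrogen and two oxygens. A trimethylsilyloxy group stands on the benzene ring, para to the heterocycle. C9 is the benzene carbon that bears the heterocycle, and it is flanked by two benzene carbons that each carry a hydrogen. C7, its partner in the heterocycle, is bonded to N8 and O6 and carries no hydrogen. Round the ring the atoms run C7, N8, O3, C4, O6, and back to C7. N8 bears no substituent beyond its two ring neighbours. C4 also carries a carbonyl oxygen outside the ring, an atom without a label. The product side holds two separate molecules. In the aryl isocyanate, C9 is bonded to N8, and N8 to C7, which carries O6 as a terminal oxygen. C9 passes from C7 to N8. C7-O6 rises to a double bond. The other molecule is carbon dioxide, built from C4, O3 and the unlabelled carbonyl oxygen. O3-C4 rises to a double bond. The heterocycle is gone on this side, and its two oxygens O3 and O6 end in separate molecules. A reaction energy is the difference between the separate, relaxed molecules of the two sides; the energies are electronic, in the gas phase; only the level of the energy changes: the geometries are those of B3LYP-D3(BJ)/def2-SVP. This step's reaction energy is -37.6 kcal/mol at M06-2X/def2-TZVP and -35.9 kcal/mol at ωB97M-V/def2-TZVP; the shift is +1.7 kcal/mol. In this class, with 256 steps counted, the shift has a median of +1.6 kcal/mol, eight of ten from +1.4 kcal/mol to +1.9 kcal/mol; this step, one of those counted, lies inside that span. For a further step in this class, the class's rule gives its reaction energy at ωB97M-V/def2-TZVP as the one at M06-2X/def2-TZVP plus 1.6 kcal/mol, usually to within 0.3 kcal/mol (how far the span above reaches from its median); it is the shift's spread that the margin measures: how near either level comes to the true value is another matter. For this step the rule yields -37.6 kcal/mol plus 1.6 kcal/mol, that is -36.0 kcal/mol, where ωB97M-V/def2-TZVP gives -35.9 kcal/mol; the difference, 0.1 kcal/mol, is inside the margin.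

How often such an estimate holds was counted on some computed cases of the class; for further cases it may hold less often.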